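`Clc1ccc(C2([S@@H+:6][SiH2-:9])CC2)cc1>>Clc1ccc(C2([S:6][SiH3:9])CC2)cc1`

`CC(C)(C)C1([S@@H+:6][SiH2-:9])CC1>>CC(C)(C)C1([S:6][SiH3:9])CC1`

The pair shown is made of two reactions of a single class: each time, from left to right as drawn, a shift of a hydrogen from sulfur to silicon in the Lewis adduct of a silylene with a single thiol molecule, the second half of the insertion into the S-H bond, computed in the gas phase.

The single change between the two structures is one group: a 4-chlorophenyl group in the 4-chlorophenyl member and a tert-butyl group in the tert-butyl member. The 4-chlorophenyl group is a benzene ring with chlorine opposite the point of attachment; the tert-butyl group is joined through a carbon that bears three methyl groups. On both sides of each reaction, this group is bonded to a carbon atom of a three-membered carbon ring, and that ring carbon also bears S6. The group thus stands further off from the reacting atoms, with one carbon atom between it and S6. On the left-hand side, S6 has three neighbours, the ring carbon, H6 and Si9, and carries a formal positive charge; Si9 has two hydrogens and carries a formal negative charge. On the right-hand side, S6 has two neighbours, the ring carbon and Si9; Si9 has three hydrogens, the former H6 among them, and both formal charges are gone. Between the two sides of both members, the Si9-H6 bond forms and the S6-H6 bond breaks.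

A reaction energy is, for both members, the difference between the reactant and the product, each at its lowest located minimum, left-hand side subtracted from right-hand side; the reaction energies compared are electronic ones, for the gas phase; a difference of 1.0 kcal/mol or less is too close to call; above that, the lower reaction energy is the more negative or less positive one; at neither level is a structure relaxed again: reactants and products stand as optimised at B3LYP-D3(BJ)/def2-SVP. At B3LYP-D3(BJ)/def2-SVP the reaction energy of the 4-chlorophenyl member is -44.3 kcal/mol and that of the tert-butyl member -42.0 kcal/mol: a difference of 2.3 kcal/mol, and the 4-chlorophenyl member lies lower. At ωB97M-V/def2-TZVP, -45.5 kcal/mol is computed as the reaction energy of the 4-chlorophenyl member, -43.4 kcal/mol as that of the tert-butyl member; the two differ by 2.1 kcal/mol, with the 4-chlorophenyl member the lower. Run the tert-butyl member's reaction forwards and the 4-chlorophenyl member's backwards, on paper: the energy of that exchange is the tert-butyl member's reaction energy less the 4-chlorophenyl member's. As the level changes, the 4-chlorophenyl member's reaction energy shifts by -1.2 kcal/mol, the tert-butyl member's by -1.4 kcal/mol; the difference reads +2.3 kcal/mol at B3LYP-D3(BJ)/def2-SVP and +2.1 kcal/mol at ωB97M-V/def2-TZVP and so changes by 0.2 kcal/mol. Within the class (123 counted pairs from 117 reactions), the median sizes are 1.4 kcal/mol for the shift of a reaction energy and 0.4 kcal/mol for the change of a difference; in eight pairs out of ten the change stays at 0.7 kcal/mol or less; for the 60 pairs that can be ranked at B3LYP-D3(BJ)/def2-SVP, the ranking at ωB97M-V/def2-TZVP is the same in 49, reversed in none and too close to call in 11; the pairs counted for the class include this pair. If a pair is a new one of this class, take the difference as it stands at B3LYP-D3(BJ)/def2-SVP and use that value at ωB97M-V/def2-TZVP: eight pairs out of ten stay within 0.7 kcal/mol; the lower member stays the lower in 49 of 60 pairs that can be ranked; for a single reaction energy the median shift is 1.4 kcal/mol: at least twice a difference's 0.4 kcal/mol; the accuracy of either level is not what these counts test. The rule, applied to this pair, misses by 0.2 kcal/mol, within the 0.7 kcal/mol allowed; at B3LYP-D3(BJ)/def2-SVP as at ωB97M-V/def2-TZVP, the lower reaction energy belongs to the 4-chlorophenyl member.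

How often such an estimate holds was counted on some computed cases of the class; for further cases it may hold less often.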